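Which bonds have to be made and broken in `CCC[C:2]#[N+:9][N-:7]/[C:1](C)=[N:4]/C1CC1>>CCC[c:2]1[n:9][n:7][c:1](C)[n:4]1C1CC1`? Read the two sides atom by atom. C2-N4 is the new bond: C2, the carbon carrying the propyl chain, joins N4, the nitrogen carrying the cyclopropyl group. No bond is drawn as breaking. The drawn orders do change along the chain between those two atoms. C1-N4, double on the left, drops to a single bond. N7-C1, single on the left, gains double-bond character. C2-N9 is drawn triple on the left, and on the right it is a bond of the ring. The formal charges, plus on N9 and minus on N7, are gone on the right. The product is a neutral five-membered ring of two carbons and three nitrogens.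

As drawn, from left to right, this step is a ring closure of an N-imidoyl nitrile imine to a 4H-1,2,4-triazole.

What has to be known about it? How high is the saddle point between these two structures? From which zero is that height counted? Does the height stay put when the energy method changes and the geometries are held? And where does the step end in energy?

A sceptic asks for the terms of a barrier ahead of its value: unless the sentence names something else, read every energy as electronic energy at ωB97M-V/def2-TZVP on geometries from B3LYP-D3(BJ)/def2-SVP in the gas phase and every barrier as measured from the reactant at its lowest located minimum. On those terms the calculation finds a barrier of 4.6 kcal/mol above the reactant at its lowest located minimum, in electronic energy at ωB97M-V/def2-TZVP//B3LYP-D3(BJ)/def2-SVP in the gas phase.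

Now the zero. The reactant is one molecule, so there are no separated partners to count from. The minimum at the reactant end of the path is a starting point of its own, and it deserves its own check. Counted from there, the climb comes to a barrier of 4.6 kcal/mol above the minimum at the reactant end of the path, in electronic energy at ωB97M-V/def2-TZVP//B3LYP-D3(BJ)/def2-SVP in the gas phase.

Next comes the method. What do other levels give for one and the same set of geometries? Side by side, the barrier in electronic energy above the reactant at its lowest located minimum in the gas phase, always with the saddle point and the minima on both sides as optimised at B3LYP-D3(BJ)/def2-SVP, comes to 6.2 kcal/mol at B3LYP-D3(BJ)/def2-SVP, 5.1 kcal/mol at B3LYP-D3(BJ)/6-31G(d), 6.6 kcal/mol at M06-2X/6-311+G(d,p), 5.6 kcal/mol at PBE0-D3(BJ)/def2-TZVP and 4.6 kcal/mol at ωB97M-V/def2-TZVP.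

That leaves the distance of each level from the one that produced the geometries. How far does each move the value? With B3LYP-D3(BJ)/def2-SVP as the reference, B3LYP-D3(BJ)/6-31G(d)//B3LYP-D3(BJ)/def2-SVP gives a barrier, counted from the reactant at its lowest located minimum, that is 1.1 kcal/mol lower, in electronic energy in the gas phase. With B3LYP-D3(BJ)/def2-SVP as the reference, M06-2X/6-311+G(d,p)//B3LYP-D3(BJ)/def2-SVP moves the barrier, counted from the reactant at its lowest located minimum, by no more than 0.4 kcal/mol, in electronic energy in the gas phase: the two values count as about the same. In the third comparison, with B3LYP-D3(BJ)/def2-SVP as the reference, PBE0-D3(BJ)/def2-TZVP//B3LYP-D3(BJ)/def2-SVP moves the barrier, counted from the reactant at its lowest located minimum, by no more than 0.6 kcal/mol, in electronic energy in the gas phase: the two values count as about the same.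

One question remains open: where does the step lead? The step has a -48.7 kcal/mol reaction energy between the minima at the two ends of the path, in electronic energy at B3LYP-D3(BJ)/def2-SVP in the gas phase. The calculation also assigns it a -56.6 kcal/mol reaction energy between the minima at the two ends of the path, in electronic energy at ωB97M-V/def2-TZVP//B3LYP-D3(BJ)/def2-SVP in the gas phase.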